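`Br[c:8]1o[cH:9][cH:4][cH:1]1.F[B-](F)(F)/[O+]=C\[CH:6]=[CH:2]\C(F)(F)F`

Two new bonds have to be made here: C8-C2 forms and C9-C6 forms. They join the bromofuran `Brc1ccco1` to the boron-bound enal `F[B-](F)(F)/[O+]=C\C=C\C(F)(F)F`. In the labelled drawing `Br[c:8]1o[cH:9][cH:4][cH:1]1.F[B-](F)(F)/[O+]=C\[CH:6]=[CH:2]\C(F)(F)F>>F[B-](F)(F)/[O+]=C\[C@@H:6]1[C@@H:9]2O[C@@:8](Br)([CH:1]=[CH:4]2)[C@H:2]1C(F)(F)F` C8 is the furan carbon that bears bromine, and C9 is the carbon on the other side of the ring oxygen. C2 carries the trifluoromethyl group, and C6 sits next to the aldehyde carbon whose oxygen holds the boron trifluoride. Inside the furan, C8-C1 drops to a single bond and C4-C9 drops to a single bond, while C1-C4 rises to a double bond. In the enal, C2-C6 drops to a single bond. The product `F[B-](F)(F)/[O+]=C\[C@H:6]1[C@H:2](C(F)(F)F)[C@:8]2(Br)[CH:1]=[CH:4][C@H:9]1O2` keeps the furan oxygen as a bridge between C8 and C9.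

At the saddle point the reacting atoms form a ring of six; the approach is exo, the enal is s-trans and the boron is syn. The saddle point and the minima on both sides were optimised at B3LYP-D3(BJ)/def2-SVP, and the other levels are single points on those structures.

How high is the climb to this saddle point, and how does the number depend on the level named with it? A word on conventions comes before any number: barriers are counted from the separated molecules; unless something else is named they are given in electronic energy, in the gas phase, at B3LYP-D3(BJ)/def2-SVP. For this step, the barrier in electronic energy above the separated molecules in the gas phase, always with the saddle point and the minima on both sides as optimised at B3LYP-D3(BJ)/def2-SVP, comes to 0.0 kcal/mol at B3LYP-D3(BJ)/def2-SVP, 6.6 kcal/mol at B3LYP-D3(BJ)/def2-TZVP and 6.0 kcal/mol at M06-2X/def2-TZVP.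

What does the reaction give back once both bonds are closed? The optimisation level yields a -14.8 kcal/mol reaction energy in electronic energy between the separate, relaxed molecules of the two sides at B3LYP-D3(BJ)/def2-SVP in the gas phase. Next stands a -7.6 kcal/mol reaction energy in electronic energy between the separate, relaxed molecules of the two sides at B3LYP-D3(BJ)/def2-TZVP//B3LYP-D3(BJ)/def2-SVP in the gas phase. The third value is a -14.1 kcal/mol reaction energy in electronic energy between the separate, relaxed molecules of the two sides at M06-2X/def2-TZVP//B3LYP-D3(BJ)/def2-SVP in the gas phase.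

Now the shifts in the barrier against the level of the geometries. Going from B3LYP-D3(BJ)/def2-SVP to B3LYP-D3(BJ)/def2-TZVP//B3LYP-D3(BJ)/def2-SVP, in electronic energy in the gas phase, raises the barrier, counted from the separated molecules, by 6.6 kcal/mol. Going from B3LYP-D3(BJ)/def2-SVP to M06-2X/def2-TZVP//B3LYP-D3(BJ)/def2-SVP, in electronic energy in the gas phase, raises the barrier, counted from the separated molecules, by 6.0 kcal/mol.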